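How does this ring lose its dinitrogen, and how high does the energy climb on the way?

Let us start with the drawing, since everything else grows out of it. The reactant `C[n:6]1[n:2][n:1][c:8](-c2ccc(Cl)cc2)[n:7]1` is a five-membered ring of four nitrogens and one carbon. The methyl group sits on N6 and the chlorophenyl group sits on C8. N7 stands between those two atoms and carries no group, and N2 and N1 form the edge of the ring with no group on either atom.

Now read the change off the two ends of the reaction. C8-N1 and N6-N2 break, so N2 and N1 leave as `N#N`, and the other fragment is `C[N-:6][N+:7]#[C:8]c1ccc(Cl)cc1`. In that fragment as drawn, C8 and N7 share a triple bond, N6 carries the negative formal charge and N7 the positive one. The methyl group stays on N6, and the chlorophenyl group stays on C8.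

Here is what one would expect from these structures alone. The forecaster reasoned that a ring with six pi electrons should be hard to split. It guessed a number for the barrier from the strong heating that such a split should need. The forecaster reasoned that N6-N2 should stretch first, because a single bond between two nitrogens should be the weaker of the two and stretching it would place electron density on N6. C8-N1 was thought to be stronger, so it should wait for the triple bond between C8 and N7 to develop. The forecaster expected one concerted motion with a single transition state and no intermediate. The forecaster judged that N6, N7 and C8 would need to reorganise toward a line, so the transition state should lie at the middle of the path.

With those expectations in hand, let us walk the path from the reactant end to the product end, stopping at a few places. Two conventions come next. Barriers are counted from the minimum at the reactant end of the path; unless something else is named they are given in electronic energy, in the gas phase, at B3LYP-D3(BJ)/def2-SVP. By bond order is meant the Wiberg bond order in the IAO basis.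

What do the two breaking ring bonds look like high on the climb? At 51% of the stretch of the path in which the bonds change the electronic energy at B3LYP-D3(BJ)/def2-SVP in the gas phase is 43.9 kcal/mol above the minimum at the reactant end of the path, with C8-N1 at 1.75 Å (bond order 0.61), N6-N2 at 2.11 Å (0.39). And where is the summit itself? The transition state lies at 56% of the stretch of the path in which the bonds change. As for the position of this saddle point, the blind forecast that the transition state would be central does not hold: judged by how far the bond changes have come, the transition state is late.

How high is that summit? The calculation gives a 44.4 kcal/mol barrier in electronic energy above the minimum at the reactant end of the path at B3LYP-D3(BJ)/def2-SVP in the gas phase. Beside it stands a 52.3 kcal/mol barrier in electronic energy above the minimum at the reactant end of the path at ωB97M-V/def2-TZVP//B3LYP-D3(BJ)/def2-SVP in the gas phase. For the height itself, the blind forecast of 44.0 kcal/mol for the barrier in electronic energy above the minimum at the reactant end of the path at B3LYP-D3(BJ)/def2-SVP in the gas phase was 0.4 kcal/mol too low, which counts as a hit.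

Now go on over the top toward the products, and look again at the same two ring bonds at the far end of the stretch. At 98% of the stretch of the path in which the bonds change the electronic energy at B3LYP-D3(BJ)/def2-SVP in the gas phase is 32.5 kcal/mol above the minimum at the reactant end of the path, with C8-N1 at 2.41 Å (bond order 0.08), N6-N2 at 2.55 Å (0.08).

How many stages does the whole path have? The blind forecast that the path would run in one stage holds: the path has a single stage.

One question remains, the sequence of the two breaking bonds. Here the forecast that N6-N2 would change before C8-N1 along the path has the numbers leaning in its favour: high on the climb they put N6-N2 ahead, though not by enough on every measure for a firm call.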